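The question: which numbers can be quoted as the barrier of this one step, and what does each of them count?

Two bonds have to be made in `[CH2:7]=[S+:3][O-:9].N#CC[C:4]#[CH:2]>>N#CC[C:4]1=[CH:2][O:9][S:3][CH2:7]1`: C7-C4 and O9-C2. None breaks outright as drawn, yet C7-S3 drops to a single bond and C4-C2 drops to a double bond. The ring of the product holds five atoms, C4, C2, O9, S3 and C7, and the cyanomethyl group stays on C4. In the reactant S3 carries a formal positive charge and O9 a formal negative one; in the product both are neutral. As drawn, from left to right, this step is a 1,3-dipolar cycloaddition of a sulfine (a thiocarbonyl oxide) to an alkyne.

Two things are open. From where is the barrier counted? How far does its value move when the structures stay and the method for the energy changes?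

For all that follows, the level is ωB97M-V/def2-TZVP//B3LYP-D3(BJ)/def2-SVP in the gas phase, the energies are given in electronic energy and a barrier is counted from the separated molecules, unless something else is named. The saddle point of this step has a barrier that comes to 22.2 kcal/mol in electronic energy above the separated molecules at ωB97M-V/def2-TZVP//B3LYP-D3(BJ)/def2-SVP in the gas phase.

The two partners also meet in a complex, the minimum at the reactant end of the path, and that minimum is a starting point of its own. The same saddle point then has a barrier that comes to 27.5 kcal/mol in electronic energy above the complex of the two partners at ωB97M-V/def2-TZVP//B3LYP-D3(BJ)/def2-SVP in the gas phase. How far apart do the two zeros lie at the level of the geometries? Counted from the complex of the two partners the barrier in electronic energy at B3LYP-D3(BJ)/def2-SVP in the gas phase is 7.7 kcal/mol higher than counted from the separated molecules. Keep basis-set superposition in mind: with a double-zeta basis, partners that sit close use each other's basis functions, so the complex and the saddle point both come out a few kcal/mol too low relative to the separated molecules.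

The second question concerns the method, and here the structures stay untouched while the energy is taken anew. Keeping the structures of the saddle point and of the minima on both sides as B3LYP-D3(BJ)/def2-SVP gave them, the barrier in electronic energy above the separated molecules in the gas phase is 11.8 kcal/mol at B3LYP-D3(BJ)/def2-SVP, 19.2 kcal/mol at B3LYP-D3(BJ)/def2-TZVP, 16.6 kcal/mol at M06-2X/6-311+G(d,p), 22.2 kcal/mol at M06-2X/def2-TZVP and 22.2 kcal/mol at ωB97M-V/def2-TZVP.

Each method can also be set against the level that produced the geometries. In electronic energy in the gas phase, the change from B3LYP-D3(BJ)/def2-SVP to B3LYP-D3(BJ)/def2-TZVP//B3LYP-D3(BJ)/def2-SVP raises the barrier, counted from the separated molecules, by 7.4 kcal/mol. Next, in electronic energy in the gas phase, the change from B3LYP-D3(BJ)/def2-SVP to M06-2X/6-311+G(d,p)//B3LYP-D3(BJ)/def2-SVP raises the barrier, counted from the separated molecules, by 4.8 kcal/mol. Last, in electronic energy in the gas phase, the change from B3LYP-D3(BJ)/def2-SVP to M06-2X/def2-TZVP//B3LYP-D3(BJ)/def2-SVP raises the barrier, counted from the separated molecules, by 10.4 kcal/mol.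

Where does the step lead once the ring is closed? The step has a -48.8 kcal/mol reaction energy in electronic energy between the minima at the two ends of the path at ωB97M-V/def2-TZVP//B3LYP-D3(BJ)/def2-SVP in the gas phase. The same step has a -60.1 kcal/mol reaction energy in electronic energy between the minima at the two ends of the path at B3LYP-D3(BJ)/def2-SVP in the gas phase.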